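In `C/[CH:5]=[N:7]/[O:6][C:8](N)=O>>C/[CH:5]=[N+:7](/[O-:6])[C:8](N)=O`, C8-N7 forms and C8-O6 breaks. This step is classed by the bonds that change in it: a carbon-nitrogen bond forms and a carbon-oxygen bond breaks; the other members are steps that start from one molecule, taken from two public data sets and computed anew, that share this pattern. The class takes in which changing bonds share an atom and leaves out all else in a structure; in size the members go up to 10 non-hydrogen atoms.

What is the reactant? It is the oxime of acetaldehyde, with a carbamoyl group on the oxime oxygen. C5 carries a methyl group and one hydrogen, and it is double-bonded to N7. N7 has two neighbours in the drawing, C5 and O6, and carries no formal charge. O6 has two neighbours as well, N7 and C8.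

What does C8 carry? It is a carbonyl carbon: besides O6, it bears a doubly bonded oxygen and an amino group. The atoms N7, O6 and C8 form a chain in the reactant, and the new bond joins the two ends of that chain.

What is new in the product? The carbamoyl group is now attached through C8 to N7. N7 has three neighbours, C5, O6 and C8, and bears a formal positive charge. O6 is bound to N7 alone and bears a formal negative charge. The product is a nitrone with the carbamoyl group on its nitrogen.

The geometries come from B3LYP-D3(BJ)/def2-SVP; the barriers, electronic energies in the gas phase, count from the minimum at the reactant end of the path.

50.9 kcal/mol at M06-2X/def2-TZVP, 50.2 kcal/mol at ωB97M-V/def2-TZVP: this step's barrier moves by -0.7 kcal/mol between the two. Over 120 steps of the class, computed alike, that change has a median of -2.3 kcal/mol; its middle eight tenths run from -3.1 kcal/mol to -0.2 kcal/mol: this step lies inside that span. What carries over to a next step computed alike is the barrier at M06-2X/def2-TZVP plus the class's median, with an allowance of 2.1 kcal/mol, as an estimate of the barrier at ωB97M-V/def2-TZVP: of the steps counted, eight of ten or more bear that out. If nothing is added, this step's barrier at M06-2X/def2-TZVP is 0.7 kcal/mol off the one at ωB97M-V/def2-TZVP; the class's median added gives a sum of 48.6 kcal/mol, 1.6 kcal/mol away: within the allowance; on this step the median added makes the miss larger, not smaller. This step belongs to the 120 steps counted.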